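An opening thought on seeing the structures goes to the bridge across the six-membered carbon ring on the left: `COC(=O)[C:8]1=[CH:10][C@@H:11]2[C:6](=O)[O:3][C@H:4]1[CH:2]=[C:1]2CO>>COC(=O)[c:8]1[cH:10][cH:11][c:1](CO)[cH:2][cH:4]1.O=[C:6]=[O:3]`. As drawn, from left to right, this step is a retro-Diels-Alder loss of carbon dioxide from the bicyclic adduct of a 2-pyrone and an alkyne.

What can be read off the drawing alone? The bridge consists of a carbonyl carbon, C6, and an oxygen, O3. C6 is joined to C11, and O3 is joined to C4. C11 and C4 are the bridgeheads, and each carries one hydrogen. Two chains of two carbons run between them: C10 and C8 on one side, C1 and C2 on the other. The ester group sits on C8, and the hydroxymethyl group sits on C1. On the right stand a benzene ring carrying both groups and carbon dioxide, made from C6 and O3. Two bonds break, C11-C6 and C4-O3.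

How far should these two bonds stretch before the top of the path? The forecaster pictured them going in one motion. The forecaster reasoned that the driving force of the step should be large. The forecaster argued that a very stable small molecule would form and that the six carbons would flatten into a benzene ring. Such a pull should draw the transition state toward the reactant side. The forecaster concluded that the transition state would be early, and that the breaking bonds would need only a moderate stretch.

Which of the two should stretch further? The forecaster judged that the carbon-oxygen bond would be the weaker one. The forecaster reasoned that its cleavage would leave partial positive character at C4. The forecaster thought that this character could spread into the forming ring. The negative end would lie on C6 and O3. The carbon-oxygen bond was thought to be clearly the longer of the two at the transition state.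

And how high should the barrier be? The forecaster reasoned that carbon dioxide should leave a bridged frame of this kind readily. The forecaster also reasoned that the forming ring should lower the barrier somewhat. The forecaster concluded with one figure for the barrier and one for each of the two distances.

With the reasoning laid out, the calculation can speak, and distances come before energies. The optimised path for the carbon-carbon bond runs from a C11-C6 distance of 1.55 Å at the reactant end of the path to a C11-C6 distance of 1.75 Å at the transition state. The forecast of 2.10 Å for C11-C6 was 0.35 Å too long.

The carbon-oxygen bond is next. Its path runs from a C4-O3 distance of 1.47 Å at the reactant end of the path to a C4-O3 distance of 1.92 Å at the transition state. The forecast of 2.25 Å for C4-O3 was 0.33 Å too long.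

How far have the bonds come in electronic terms? The bond orders are of Wiberg's kind, in the IAO basis and the charges are IAO charges. The two breaking bonds carry a bond order of 0.64 for C11-C6 at the transition state and a bond order of 0.46 for C4-O3. In the carbon ring, the two drawn double bonds stand at a bond order of 1.63 for C10-C8 and a bond order of 1.67 for C1-C2. Within the bridge, the calculation has a bond order of 1.41 for O3-C6. C11-C6 has covered 28% of the way to its product bond order, and C4-O3 has covered 49% of the way to its product bond order. The two breaking bonds have made 38% of their change in bond order on average. The blind forecast that the transition state would be early holds: the transition state is early. Along the path the bonds change in one stage, and along the path C4-O3 changes before C11-C6.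

One question is left: how high does the path climb? Unless something else is named, an energy here is an electronic energy at B3LYP-D3(BJ)/def2-SVP in the gas phase, and a barrier is counted from the minimum at the reactant end of the path. For the whole step the calculation has a reaction energy of -54.1 kcal/mol in electronic energy between the minima at the two ends of the path at B3LYP-D3(BJ)/def2-SVP in the gas phase. The climb comes out as a barrier of 13.4 kcal/mol in electronic energy above the minimum at the reactant end of the path at B3LYP-D3(BJ)/def2-SVP in the gas phase. The blind forecast of 26.0 kcal/mol for the barrier in electronic energy above the minimum at the reactant end of the path at B3LYP-D3(BJ)/def2-SVP in the gas phase was 12.6 kcal/mol too high.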